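`COc1cccc(-c2ccc[n:2]c2)c1.[CH2:6]1[O:8][O:1]1`

What has to happen to N2-O8, O8-O1 and O8-C6 in `COc1cccc(-c2ccc[n:2]c2)c1.[CH2:6]1[O:8][O:1]1>>COc1cccc(-c2ccc[n+:2]([O-:8])c2)c1.[CH2:6]=[O:1]`?

As drawn, from left to right, this step is an oxidation of a pyridine at nitrogen to its N-oxide by a dioxirane.

Which bonds change? N2-O8 forms between two molecules that share no bond as drawn. O8-O1 breaks and O8-C6 breaks, so O8 parts from both of its neighbours in the three-membered ring.

What is the nitrogen partner? `COc1cccc(-c2ccc[n:2]c2)c1` is a pyridine: a six-membered ring in which N2 is bonded to two ring carbons, carries no substituent and has no formal charge. The ring carbon next but one to N2 bears a phenyl ring, and that phenyl ring has a methoxy group meta to the link between the two rings.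

What is the oxygen partner? `[CH2:6]1[O:8][O:1]1` is the unsubstituted dioxirane: a three-membered ring of C6, O8 and O1. C6 is a methylene carbon bearing two hydrogens. O8 and O1 are joined to each other by a peroxide bond, and each is also bonded to C6.

What is new in the products? In `COc1cccc(-c2ccc[n+:2]([O-:8])c2)c1`, N2 bears O8, with a formal positive charge on N2 and a formal negative charge on O8. O1-C6 rises to a double bond, and `C=O` is formaldehyde.

Gas phase, electronic energies, barriers from the separated molecules; the geometries come from B3LYP-D3(BJ)/def2-SVP.

Between B3LYP-D3(BJ)/def2-SVP and B3LYP-D3(BJ)/def2-TZVP this step's barrier moves by +0.2 kcal/mol: from 9.4 kcal/mol to 9.6 kcal/mol.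

The median move among 33 steps of its class computed alike is +0.9 kcal/mol; the middle eight tenths reach from +0.2 kcal/mol to +2.2 kcal/mol: this step lies at the lower edge of that span.

The class's median move, +0.9 kcal/mol, is smaller than the allowance, so it is the allowance that counts; take the barrier at B3LYP-D3(BJ)/def2-SVP of a next step computed alike and add the median of its class; the barrier at B3LYP-D3(BJ)/def2-TZVP should lie within 1.3 kcal/mol of that: in eight of ten cases or more a counted step stayed within the allowance.

If nothing is added, this step's barrier at B3LYP-D3(BJ)/def2-SVP is 0.2 kcal/mol off the one at B3LYP-D3(BJ)/def2-TZVP; with the median added the sum reads 10.3 kcal/mol and misses by 0.7 kcal/mol: within the allowance; here the barrier at B3LYP-D3(BJ)/def2-SVP taken as it is lies nearer than the sum.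

The 33 steps counted do not include this step.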